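Two bonds have to break in `C[C:6]1=[C:2](Cl)[CH2:7][C:4](=[O:8])[CH2:1]1>>C[C:6]([C:2](Cl)=[CH2:7])=[CH2:1].[C-:4]#[O+:8]`: C7-C4 and C1-C4. The step drawn here, read from left to right, is a cheletropic loss of carbon monoxide from a cyclic ketone to a diene.

What is the molecule on the left? It is a five-membered cyclic ketone with one double bond in the ring. C4 is the carbonyl carbon and O8 its oxygen, and its ring neighbours C7 and C1 are methylene carbons. The ring double bond joins C6 and C2; C6 carries a methyl group and C2 carries chlorine.

What stands on the right? There are two molecules. One is carbon monoxide, with C4 triply bonded to O8, a formal negative charge on C4 and a formal positive charge on O8. The other is an open-chain diene with C7 and C1 as its two methylene ends.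

Which bonds are new on the right? No two atoms become partners that were apart on the left. C7-C2 rises to a double bond, and C6-C1 rises to a double bond. C2-C6 drops to a single bond, and C4-O8 rises to a triple bond.

The energies are electronic, in the gas phase; both levels are run on one set of geometries, from B3LYP-D3(BJ)/def2-SVP; by reaction energy is meant the difference between the separate, relaxed molecules of the two sides. This step's reaction energy reads 31.8 kcal/mol at B3LYP-D3(BJ)/def2-SVP and 26.5 kcal/mol at ωB97M-V/def2-TZVP; the shift is -5.3 kcal/mol. Among the 454 steps counted for this class, the median shift is -4.6 kcal/mol and eight of ten fall between -6.5 kcal/mol and -3.4 kcal/mol; among those counted, this step lies inside that span. For a further step of this class, the class's rule gives its reaction energy at ωB97M-V/def2-TZVP as the one at B3LYP-D3(BJ)/def2-SVP less 4.6 kcal/mol, usually to within 1.9 kcal/mol (how far the span above reaches from its median); it is the shift's spread that the margin measures: how near either level comes to the true value is another matter. For this step the rule yields 31.8 kcal/mol less 4.6 kcal/mol, that is 27.2 kcal/mol; the calculation at ωB97M-V/def2-TZVP has 26.5 kcal/mol, 0.7 kcal/mol away, inside the margin.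

How often such an estimate holds was counted on some computed cases of the class; for further cases it may hold less often.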